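`COC(=O)[C:9]1=[C:3](c2c(F)c(F)c(F)c(F)c2F)[N:1](C)[C:2](=[O:4])[C:6]1=[O:8]`

A methyl group on N1, a pentafluorophenyl group on C3 and a methyl ester group on C9 are what the reacting atoms carry beyond the ring itself in this reaction as drawn: `COC(=O)[C:9]1=[C:3](c2c(F)c(F)c(F)c(F)c2F)[N:1](C)[C:2](=[O:4])[C:6]1=[O:8]>>COC(=O)[C:9](/[C:3](c1c(F)c(F)c(F)c(F)c1F)=[N:1]/C)=[C:6]=[O:8].[C-:2]#[O+:4]`. As drawn, from left to right, this step is a loss of carbon monoxide from a pyrrole-2,3-dione to an imidoylketene.

What does the reactant look like? The reactant `COC(=O)[C:9]1=[C:3](c2c(F)c(F)c(F)c(F)c2F)[N:1](C)[C:2](=[O:4])[C:6]1=[O:8]` has a five-membered ring of N1, C2, C6, C9 and C3. Two neighbouring carbonyl groups stand in that ring: C2 bears O4, C6 bears O8, and a single bond joins C2 to C6. On the other side of the ring, C9 and C3 share a double bond. N1 links C3 to the carbonyl carbon C2, and C6 is bonded to C9, the carbon with the ester group.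

Which bonds break? Two do, N1-C2 and C2-C6, and both belong to the same ring atom. C2 therefore departs with O4 and nothing else, and the ring is open. C2-O4 rises to a triple bond in the carbon monoxide, `[C-]#[O+]`.

What is new in the open chain that stays behind? That product is `C/[N:1]=[C:3](/[C:9](=[C:6]=[O:8])C(=O)OC)c1c(F)c(F)c(F)c(F)c1F`. N1-C3 rises to a double bond, so C3 is now an imine carbon, and N1 bears its methyl group and C3 alone. C9-C3 drops to a single bond. C6-C9 rises to a double bond, which gives the ketene unit of C9, C6 and O8, with C6 bearing no other atom. The bonds to the methyl, pentafluorophenyl and ester groups stay as drawn.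

On geometries from B3LYP-D3(BJ)/def2-SVP throughout: electronic energies in the gas phase, with barriers from the reactant at its lowest located minimum. At B3LYP-D3(BJ)/def2-SVP this step's barrier is 43.8 kcal/mol, at B3LYP-D3(BJ)/def2-TZVP 38.7 kcal/mol: a move by -5.1 kcal/mol. The 84 steps of its class computed alike show -4.9 kcal/mol in the median for that change, eight of ten between -5.8 kcal/mol and -4.6 kcal/mol: this step lies inside that span. What to allow for on a next step of this class computed alike: 0.9 kcal/mol around the barrier at B3LYP-D3(BJ)/def2-SVP with the class's median added, as in eight of ten or more of these steps. For this step too the sum came within the allowance: 38.9 kcal/mol, 0.2 kcal/mol from its barrier at B3LYP-D3(BJ)/def2-TZVP.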